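In `C[CH:7](C)[CH3:4].[H]/[N:3]=[CH:6]/N>>C[C:7](C)=[CH2:4].N[CH2:6][NH2:3]`, two methyl groups and one hydrogen, H7, sit on C7 of isobutane, next to the third methyl carbon, C4, which bears H4; in formamidine, an amino group and one hydrogen sit on C6, and one hydrogen sits on N3. What changes in this step is this: a carbon-hydrogen bond forms, a hydrogen-nitrogen bond forms, two carbon-hydrogen bonds break, a carbon-carbon single bond becomes a double bond and a carbon-nitrogen double bond becomes a single bond; the class of this step holds steps that start from two molecules, taken from a public data set and computed anew, that share one pattern of such changes with it. Of a structure only the changing bonds, and which of them have an atom in common, decide on membership; 9 non-hydrogen atoms is the largest member's size. Isobutane gives up two hydrogens, one from each of two neighbouring carbons, and formamidine takes both onto the two ends of its carbon-nitrogen double bond. H7 passes from C7 to C6: the C7-H7 bond breaks, and the new H7-C6 bond forms. H4 passes from C4 to N3: the C4-H4 bond breaks, and the new H4-N3 bond forms. C7-C4 rises to a double bond, and C6-N3 drops to a single bond. At the saddle point the reacting atoms form a ring of six atoms. In the product isobutene, C4 is a methylene end on C7; in the product methanediamine, C6 bears two hydrogens and two amino groups, and N3 is the nitrogen of one of these groups, with the former H4 as its second hydrogen. Geometries from B3LYP-D3(BJ)/def2-SVP; on them electronic energies in the gas phase, barriers from the separated molecules. The barrier of this step: 50.3 kcal/mol at B3LYP-D3(BJ)/def2-SVP; 59.1 kcal/mol at ωB97M-V/def2-TZVP; the move, +8.8 kcal/mol. That move has a median of +9.5 kcal/mol in its class (54 steps computed alike) and runs from +8.4 kcal/mol to +11.5 kcal/mol in eight of ten: this step lies inside that span. The rule to carry over to a next step of this class computed alike: barrier at B3LYP-D3(BJ)/def2-SVP plus the class's median gives the barrier at ωB97M-V/def2-TZVP, within 2.0 kcal/mol for eight of ten or more of the steps counted. With nothing added this step's barriers at B3LYP-D3(BJ)/def2-SVP and at ωB97M-V/def2-TZVP lie 8.8 kcal/mol apart; with the median added the sum reads 59.8 kcal/mol and misses by 0.7 kcal/mol: within the allowance. This step belongs to the 54 steps counted.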